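`CO[C:11]1=[CH:5][C@H:3]2[C:4](=O)[O:2][C@@H:1]1[C:9](C)=[C:6]2C(F)(F)F>>CO[c:11]1[cH:5][cH:3][c:6](C(F)(F)F)[c:9](C)[cH:1]1.O=[C:4]=[O:2]`

`CO[C:11]1=[CH:5][C@H:3]2[C:4](=O)[O:2][C@@H:1]1[C:9](C)=[C:6]2Br>>CO[c:11]1[cH:5][cH:3][c:6](Br)[c:9](C)[cH:1]1.O=[C:4]=[O:2]`

As drawn, from left to right, either reaction is a retro-Diels-Alder loss of carbon dioxide from the bicyclic adduct of a 2-pyrone and an alkyne.

The single change between the two structures: the group on C6 is a trifluoromethyl group in the trifluoromethyl member and a bromine atom in the bromo member. Every other atom is the same. Both reactants share one skeleton, with bridgeheads C1 and C3, each a ring carbon carrying one hydrogen, joined by three two-atom bridges. One bridge is C11 and C5, joined by a double bond, with a methoxy group on C11. The second is C9 and C6, also joined by a double bond, with a methyl group on C9 and the varied group on C6. The third is the lactone link: O2 on C1, and C4 on C3, with C4 also carrying the carbonyl oxygen.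

Two bonds break in each member: C3-C4 and C1-O2. No new bond forms between atoms that were apart. O2-C4 rises to a double bond in the leaving unit. C3-C5, C3-C6, C11-C1 and C1-C9 gain double-bond character within the six-membered carbon ring.

C6 stands on neither breaking bond. It is bonded directly to C3, so the varied group sits next to a reacting atom.

The products are carbon dioxide, made of C4, O2 and the carbonyl oxygen, and a benzene ring with the methoxy group on C11, the methyl group on C9 and the varied group on C6.

The two barriers have the same kind of zero: the reactant at its lowest located minimum; the geometries come from B3LYP-D3(BJ)/def2-SVP for both levels; the kind of energy and the medium stay the same throughout: electronic energy, in the gas phase; no lower barrier is named where the two lie within 1.0 kcal/mol.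

At B3LYP-D3(BJ)/def2-SVP, the trifluoromethyl member has a barrier of 19.1 kcal/mol and the bromo member one of 17.9 kcal/mol, a gap of 1.2 kcal/mol with the bromo member as the lower.

At B3LYP-D3(BJ)/def2-TZVP the barrier is 17.5 kcal/mol for the trifluoromethyl member and 15.9 kcal/mol for the bromo member; the gap is 1.6 kcal/mol, and the lower barrier is the bromo member's.

Between B3LYP-D3(BJ)/def2-SVP and B3LYP-D3(BJ)/def2-TZVP the two barriers move by -1.6 kcal/mol (the trifluoromethyl member) and -2.0 kcal/mol (the bromo member); taken as the bromo member's barrier less the trifluoromethyl member's, the gap is -1.2 kcal/mol at B3LYP-D3(BJ)/def2-SVP and -1.6 kcal/mol at B3LYP-D3(BJ)/def2-TZVP, a move of 0.4 kcal/mol.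

Across 329 counted pairs of 247 reactions in this class, the median size of a barrier's move is 1.6 kcal/mol, that of a gap's move 0.2 kcal/mol; 0.3 kcal/mol or less is the move of eight gaps in ten; the order that is called at B3LYP-D3(BJ)/def2-SVP, in 129 pairs, stands at B3LYP-D3(BJ)/def2-TZVP in 111, is turned round in none and is too close to call in 18; this pair is among those counted.

Turning to a further pair of the class, the gap at B3LYP-D3(BJ)/def2-TZVP is estimated as the gap at B3LYP-D3(BJ)/def2-SVP, plus or minus 0.3 kcal/mol in eight cases of ten; against a gap's 0.2 kcal/mol, a barrier's own median move is 1.6 kcal/mol: twice as much or more; what is counted is what the change of level does to a pair's gap, not the error of either level.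

Here the gap moves by 0.4 kcal/mol, which is beyond the allowance of 0.3 kcal/mol; the bromo member has the lower barrier at B3LYP-D3(BJ)/def2-SVP and at B3LYP-D3(BJ)/def2-TZVP alike: the order holds.

How often such an estimate holds was counted on some computed cases of the class; for further cases it may hold less often.

B3LYP-D3(BJ)/def2-TZVP puts the barriers too low: on the same geometries ωB97M-V/def2-TZVP gives 24.5 kcal/mol for the trifluoromethyl member and 23.1 kcal/mol for the bromo member.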